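Which bonds change, and between which labelled atoms, when `N#Cc1ccc([C@:1]23O[C@H:4]([CH:8]=[CH:3]2)[C:6](C(F)(F)F)=[C:9]3C(F)(F)F)cc1>>N#Cc1ccc(-[c:1]2o[cH:4][c:6](C(F)(F)F)[c:9]2C(F)(F)F)cc1.[CH:3]#[CH:8]` is read from left to right?

C1-C3 and C4-C8 have to be broken, and no bond has to be made between atoms that are unbonded in the reactant; the other changes are changes of bond order at C1-C9, C6-C4, C9-C6 and C8-C3. The step drawn here, read from left to right, is a retro-Diels-Alder loss of an alkyne from a 7-oxanorbornadiene to a furan.

The reactant is a bicyclic molecule. C1 and C4 are its two bridgehead carbons, and the unlabelled oxygen atom is a one-atom bridge bonded to both. Two two-carbon bridges span the same bridgeheads. In one, C3 is bonded to C1, C8 is bonded to C4, and C8-C3 is a double bond. In the other, C9 is bonded to C1, C6 is bonded to C4, and C9-C6 is a double bond. The six carbons of these bridges and bridgeheads make up a six-membered ring, and the oxygen bridge with either two-carbon bridge makes a five-membered ring.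

C1 bears a phenyl ring with a cyano group para to C1, and C4 bears a hydrogen atom. C9 and C6 each bear a trifluoromethyl group, and C3 and C8 each bear one hydrogen atom.

C1-C3 breaks at the bridgehead with the phenyl ring, and C4-C8 breaks at the bridgehead with the hydrogen atom. C8-C3 rises to a triple bond, and its two carbons, each with its hydrogen atom, are the ethyne on the right-hand side. The furan is the five-membered ring of oxygen, C1, C9, C6 and C4, in which C1-C9 and C6-C4 gain double-bond character and C9-C6 drops to a single bond.

B3LYP-D3(BJ)/def2-SVP, gas phase, for energies, geometries and harmonic frequencies alike; in this class one molecule passes through the saddle point, and both barriers count from the reactant at its lowest located minimum. Zero-point energy is what a molecule's vibrations keep at absolute zero; a barrier takes in its change from starting point to saddle point. 34.8 kcal/mol in electronic energy, 31.9 kcal/mol with zero-point energy: a correction of -2.9 kcal/mol. Over 196 counted reactions of the class: a median of -2.9 kcal/mol, -3.4 kcal/mol to -2.3 kcal/mol for four in five. Among these reactions a correction of -2.9 kcal/mol brought the electronic barrier to the one with zero-point energy, within a margin of 0.6 kcal/mol, in at least four cases in five. For this reaction the median correction gives 31.9 kcal/mol, the computed barrier 31.9 kcal/mol: a gap of 0.0 kcal/mol, inside the margin.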